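Notes to self on this step, for later. Start at the reactant end of the path, with every bond as drawn on the left: `Fc1c(F)c(F)c([C:4]#[N+:6][S-:7])c(F)c1F.CC(C)(C)[C:9]#[CH:3]>>CC(C)(C)[c:9]1[c:4](-c2c(F)c(F)c(F)c(F)c2F)[n:6][s:7][cH:3]1`. The step drawn here, read from left to right, is a 1,3-dipolar cycloaddition of a nitrile sulfide to an alkyne.

On the left, the nitrile sulfide: C4 carries a ring with five fluorines and is triple-bonded to N6. N6 bears the formal plus charge, and S7, at the end of the chain, bears the formal minus. Then the alkyne: C9 carries the tert-butyl group and is triple-bonded to C3, and C3 carries the one hydrogen of the alkyne.

On the right there is one new ring of five members, holding a sulfur and a nitrogen as neighbours. Two bonds form, C4-C9 and S7-C3. Reading round the new ring gives C4, N6, S7, C3, C9 and back to C4, so the carbon with the fluorinated ring sits next to the carbon with the tert-butyl group, and the hydrogen ends up on the carbon bound to sulfur. N6 stays joined to both C4 and S7, and no bond is drawn as breaking.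

A note on conventions, then the path. Unless something else is named, an energy here is an electronic energy at B3LYP-D3(BJ)/def2-SVP in the gas phase, and a barrier is counted from the complex of the two partners. The bond orders are of Wiberg's kind, in the IAO basis.

Where do C4, C9, S7 and C3 stand near the start of the stretch in which the bonds change? At 3% of the stretch of the path in which the bonds change the electronic energy at B3LYP-D3(BJ)/def2-SVP in the gas phase is 15.6 kcal/mol above the complex of the two partners, with C4-C9 at 2.75 Å (bond order 0.06), S7-C3 at 2.81 Å (0.09).

Where does the transition state lie? The transition state comes at 25% of the stretch of the path in which the bonds change.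

How far have the bond changes come there? Judged by how far the bond changes have come at the transition state, 20% on average (under 40% early, over 60% late), the transition state is early; the per cent of the stretch says where it lies on the way, which is another measure. Along the path the bonds change in one stage.

How high is the barrier? The calculation finds a barrier in electronic energy above the complex of the two partners at B3LYP-D3(BJ)/def2-SVP in the gas phase that comes to 19.6 kcal/mol. Right beside it stands a barrier in electronic energy above the complex of the two partners at ωB97M-V/def2-TZVP//B3LYP-D3(BJ)/def2-SVP in the gas phase that comes to 20.7 kcal/mol.

Which lengths and bond orders do C4-C9 and S7-C3 have on the product side of the transition state? At 73% of the stretch of the path in which the bonds change the electronic energy at B3LYP-D3(BJ)/def2-SVP in the gas phase is 23.4 kcal/mol below the complex of the two partners, with C4-C9 at 1.75 Å (bond order 0.94), S7-C3 at 2.11 Å (0.93).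

The point at 73% of that stretch is not the path's end: its energy stands 46.2 kcal/mol above the minimum at the product end of the path. The step as drawn has a -69.6 kcal/mol reaction energy in electronic energy between the minima at the two ends of the path at B3LYP-D3(BJ)/def2-SVP in the gas phase. B3LYP-D3(BJ)/def2-SVP puts this step's reaction energy too high: on the same geometries ωB97M-V/def2-TZVP gives -80.5 kcal/mol.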